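Let us start with what the forecaster has in front of it, and what it lacks. It sees the two drawn structures, `[H]/N=c1\onc[cH:8][cH:5]1` and `[H]/N=C1\O[N-]C=[C+:8][CH2:5]1`, it is told which bonds change, and it knows the level of theory and the medium. It sees no energy, no distance and no bond order from the calculation.

We can read the same drawings ourselves. The reactant is a six-membered ring that holds an oxygen next to a nitrogen, with an imine group outside the ring. H8 sits on C8, and C5 is the neighbouring ring carbon. In the step the C8-H8 bond breaks and the C5-H8 bond forms. As drawn, the product carries a formal positive charge on C8 and a formal negative charge on the ring nitrogen, and C5 now has two hydrogens. The three reacting atoms, C5, H8 and C8, make a three-membered ring at the transition state.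

Now the forecaster's line of thought. The forecaster reasoned that the conjugated ring of the reactant would lose its delocalisation in the step. It reasoned that the separated charges of the product would find nothing to stabilise them in the gas phase, so the product should lie high above the reactant. The forecaster pictured a bridging hydrogen over the two carbons, with both partial bonds expected to be weak. It expected the cost of building up the two charges to come on top of that, and it guessed its barrier on that reasoning. The forecaster argued that a product so high in energy should pull the transition state toward itself. It therefore expected the hydrogen to bridge unevenly, with the new bond to C5 the tighter contact and the old bond to C8 stretched.

We turn to the calculation, geometry to begin with. At the reactant end it gives a C8-H8 distance of 1.09 Å at the reactant end of the path. At the saddle point we find lengths of 1.24 Å for C5-H8 and 1.41 Å for C8-H8 at the transition state, and at the far end the calculation gives a C5-H8 distance of 1.11 Å at the product end of the path. As for the course of the path, the path runs in one stage.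

How far have the two bonds to hydrogen changed at the saddle point? A word on the scale we use: bond orders are Wiberg bond orders in the IAO basis and charges are IAO charges, at B3LYP-D3(BJ)/def2-SVP. The calculation gives a bond order of 0.55 for C5-H8 at the transition state and a bond order of 0.33 for C8-H8. On that scale on average the two forming and breaking bonds stand at 64% of their change in bond order.

Now we need energies, and the convention goes on the board: unless something else is named, an energy here is an electronic energy at ωB97M-V/def2-TZVP on geometries from B3LYP-D3(BJ)/def2-SVP in the gas phase, and a barrier is counted from the minimum at the reactant end of the path. For the shift of H8 the calculation gives a barrier of 81.0 kcal/mol in electronic energy above the minimum at the reactant end of the path at ωB97M-V/def2-TZVP//B3LYP-D3(BJ)/def2-SVP in the gas phase. For the step as a whole it gives a reaction energy of 77.1 kcal/mol in electronic energy between the minima at the two ends of the path at ωB97M-V/def2-TZVP//B3LYP-D3(BJ)/def2-SVP in the gas phase.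

That leaves the guesses, one at a time. On the height of the climb, the blind forecast of 70.0 kcal/mol for the barrier in electronic energy above the minimum at the reactant end of the path at ωB97M-V/def2-TZVP//B3LYP-D3(BJ)/def2-SVP in the gas phase came out 11.0 kcal/mol too low. On the new bond, the blind forecast of 1.32 Å for C5-H8 at the transition state came out 0.08 Å too long, which counts as a hit. On the old bond, the forecast of 1.42 Å for C8-H8 came out 0.01 Å too long, which counts as a hit. On where the saddle point stands along the path, the blind forecast that the transition state would be late holds: the saddle point is late.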